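In the addition of the sulfenic acid `COC(=O)C[S:2][OH:7]` to the alkyne `C[C:6]#[CH:8]`, the bond O7-H7 breaks and two new bonds form, one from S2 and one from H7, each to a carbon of the triple bond C6-C8. C6 carries the methyl group, and C8 is the terminal carbon with its own hydrogen. S2 carries O7 and the methylene carbon of the ester side chain. O7 stays on S2 throughout and ends as the oxygen of a sulfoxide, and the ester group and the methyl group keep all their bonds.

Two orientations are open, and they differ in which alkyne carbon takes which partner. On the sulfur at more substituted carbon path, `C[C:6]#[CH:8].COC(=O)C[S:2][OH:7]>>COC(=O)C[S@@:2]([C:6](C)=[CH2:8])=[O:7]`, C6-S2 forms and C8-H7 forms. This gives `[CH2:8]=[C:6](C)[S@@:2](=[O:7])CC(=O)OC`, in which C6 bears S2 and the methyl group, while C8 ends as a methylene end holding the former H7 and its original hydrogen. On the sulfur at less substituted carbon path, `C[C:6]#[CH:8].COC(=O)C[S:2][OH:7]>>COC(=O)C[S@:2](/[CH:8]=[CH:6]/C)=[O:7]`, C8-S2 forms and C6-H7 forms. This gives `C/[CH:6]=[CH:8]/[S@:2](=[O:7])CC(=O)OC`, in which C8 bears S2 and its original hydrogen, while C6 holds the methyl group and the former H7. Both products are drawn with a double bond between C6 and C8, and both have S2 as a stereocentre.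

Each path runs through one transition state, in which H7 is in transit from O7 to an alkyne carbon while S2 attaches to the other one. How far has each bond come at that point? How high does each transition state stand? How do the charges on the reacting atoms compare between the two?

For the progress of the bonds and for the charges, the bond orders are of Wiberg's kind, in the IAO basis and the charges are IAO charges, at B3LYP-D3(BJ)/def2-SVP. Along the reaction coordinate, the transition state is central in both paths. On the sulfur at more substituted carbon path, H7 passes from O7 to C8 in the same step as S2 attaches to C6. Three bonds can be set against one another here: O7-H7 and C8-H7 are about equally far along at the transition state of the sulfur at more substituted carbon path, and O7-H7 and C6-S2 are about equally far along at the transition state of the sulfur at more substituted carbon path. On the sulfur at less substituted carbon path, H7 passes from O7 to C6 instead. For this transfer of hydrogen, at the transition state of the sulfur at less substituted carbon path, O7-H7 and C6-H7 are about equally far along. Setting the two saddle points side by side, the two paths are about the same in the mean share of their change in bond order that the three forming and breaking bonds have made, the charge on O7, the charge on H7 and the synchronicity, all at the transition state.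

Now the heights. The setting, unless another is named: electronic energy, ωB97M-V/def2-TZVP//B3LYP-D3(BJ)/def2-SVP, the gas phase, with a barrier measured from the separated molecules. In the calculation, going from the sulfur at more substituted carbon path to the sulfur at less substituted carbon path raises the barrier in electronic energy above the separated molecules at ωB97M-V/def2-TZVP//B3LYP-D3(BJ)/def2-SVP in the gas phase by 4.2 kcal/mol, from 15.6 kcal/mol to 19.8 kcal/mol. With both barriers in view, the sulfur at more substituted carbon path is favoured over the sulfur at less substituted carbon path, of the paths computed. Beside these stands a second pair of barriers: the barrier in electronic energy above the separated molecules at B3LYP-D3(BJ)/def2-SVP in the gas phase on the sulfur at less substituted carbon path, 13.7 kcal/mol, is higher than that on the sulfur at more substituted carbon path, 8.8 kcal/mol.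

What of the two sulfoxides themselves? For the products, the reaction energy in electronic energy between the separate, relaxed molecules of the two sides at ωB97M-V/def2-TZVP//B3LYP-D3(BJ)/def2-SVP in the gas phase on the sulfur at less substituted carbon path, -26.4 kcal/mol, is higher than that on the sulfur at more substituted carbon path, -27.5 kcal/mol.

The remaining question concerns the charges at the two saddle points, beginning with the alkyne carbons. The calculation places -0.36 e on C8 at the transition state of the sulfur at more substituted carbon path and 0.02 e on C6. The second transition state carries -0.15 e on C6 at the transition state of the sulfur at less substituted carbon path and -0.22 e on C8. At the sulfur atom, the charge on S2 at the transition state of the sulfur at less substituted carbon path, 0.64 e, is more positive than that at the transition state of the sulfur at more substituted carbon path, 0.59 e. Does the charge on S2 at the transition state go along with the barrier in this pair?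

In this pair the lower barrier in electronic energy above the separated molecules at ωB97M-V/def2-TZVP//B3LYP-D3(BJ)/def2-SVP in the gas phase goes with the less positive charge on S2 at the transition state.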